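The first thought on seeing the structures would be that the lactone carbonyl should pull density out of the pyrone ring. The reaction as drawn is `O=c1o[cH:9][cH:2][cH:3][cH:4]1.CS[C:5]#[CH:6]>>CS[C:5]1=[CH:6][C@H:9]2OC(=O)[C@@H:4]1[CH:3]=[CH:2]2`. The step drawn here, read from left to right, is a Diels-Alder reaction of a 2-pyrone with an alkyne. Partner A is `O=c1[cH:4][cH:3][cH:2][cH:9]o1`, which bears C2, C3, C4 and C9, and partner B is `[CH:6]#[C:5]SC`, which bears C5 and C6. In partner A the carbonyl carbon is bonded to C4 on one side and to the ring oxygen on the other, and that oxygen carries C9; C2 and C3 link C9 to C4. In partner B the sulfur stands on C5, and C6 is the terminal carbon bearing hydrogen. Two bonds form, C4-C5 and C9-C6, and the product keeps the lactone as a bridge. C3-C2 rises to a double bond, while C4-C3 drops to a single bond, C2-C9 drops to a single bond and C5-C6 drops from a triple to a double bond.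

The forecaster reasoned that the pull of the carbonyl would make C9 the most electrophilic end of the ring. It reasoned that the sulfur lone pair should feed into the triple bond and place nucleophilic character on C6. The forecaster concluded that C6 meeting C9 would be the charge-matched pairing and that this bond should lead. The forecaster expected C9-C6 to be distinctly shorter at the transition state, with C4-C5 lagging considerably. It judged that the sulfur should make this alkyne a better partner than a bare alkyne and should lower the barrier. The forecaster reasoned that alkynes should still be sluggish partners and that the pyrone would pay for lost ring stabilisation. The forecaster guessed a figure for the barrier from these opposing effects, and it guessed a length for each forming bond. The forecaster reasoned that one advanced bond and one long bond would make the transition state central.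

The calculation finds that the path has a single stage. Now to the two forming bonds at the saddle point. The optimised structure has C9-C6 at 2.04 Å at the transition state. The forecast of 2.12 Å for C9-C6 came out 0.08 Å too long, which counts as a hit. At the other end of the alkyne, the geometry has C4-C5 at 2.50 Å. The forecast of 2.55 Å for C4-C5 came out 0.05 Å too long, which counts as a hit. The finished product carries C9-C6 at 1.52 Å at the product end of the path and C4-C5 at 1.53 Å.

Next comes the bonding itself. The charges are IAO charges and the bond orders are of Wiberg's kind, in the IAO basis, at B3LYP-D3(BJ)/def2-SVP. The saddle point has C9-C6 with a bond order of 0.42 at the transition state and C4-C5 with a bond order of 0.23. Inside the ring stand C3-C2 with a bond order of 1.43, C4-C3 with a bond order of 1.46 and C2-C9 with a bond order of 1.33. The alkyne part has C5-C6 with a bond order of 2.33. How far has each new bond come? C9-C6 stands at 42% of its change in bond order, and C4-C5 stands at 23% of its change in bond order. The two forming bonds have made 33% of their change in bond order on average. The step has a synchronicity of 0.71 at the transition state. The blind forecast that the transition state would be central does not hold: the transition state is early.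

That leaves the energy. The level is ωB97M-V/def2-TZVP//B3LYP-D3(BJ)/def2-SVP in the gas phase and the energies are given in electronic energy, unless something else is named; a barrier is counted from the separated molecules. Start with what it costs to bend the two molecules into the saddle-point shape. The electronic distortion energy of partner A at B3LYP-D3(BJ)/def2-SVP in the gas phase, 18.6 kcal/mol, is larger than that of partner B, 12.8 kcal/mol. The 18.6 kcal/mol of electronic energy to distort partner A, the 12.8 kcal/mol of electronic energy to distort partner B and the electronic interaction energy of -14.4 kcal/mol between them add up to the barrier of 17.0 kcal/mol in electronic energy above the separated molecules at B3LYP-D3(BJ)/def2-SVP in the gas phase. Across the whole step the calculation gives a reaction energy in electronic energy between the separate, relaxed molecules of the two sides at ωB97M-V/def2-TZVP//B3LYP-D3(BJ)/def2-SVP in the gas phase that comes to -41.4 kcal/mol. Now the height of the barrier. On the geometries optimised at B3LYP-D3(BJ)/def2-SVP, the saddle point's and those of the minima on both sides, the barrier in electronic energy above the separated molecules in the gas phase comes to 17.0 kcal/mol at B3LYP-D3(BJ)/def2-SVP, 24.5 kcal/mol at B3LYP/6-31G(d), 14.4 kcal/mol at PBE0-D3(BJ)/def2-SVP, 24.2 kcal/mol at ωB97X-D/def2-TZVP and 21.8 kcal/mol at ωB97M-V/def2-TZVP. The blind forecast of 24.0 kcal/mol for the barrier in electronic energy above the separated molecules at ωB97M-V/def2-TZVP//B3LYP-D3(BJ)/def2-SVP in the gas phase came out 2.2 kcal/mol too high.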